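How high is the barrier of this step, and which number deserves that name?

As drawn, the step is `CN(C)[C:5]([O:6][C@@H:4](C(=O)C(F)(F)F)[CH:1]=[CH2:9])=[CH2:2]>>CN(C)[C:5](=[O:6])[CH2:2][CH2:9]/[CH:1]=[CH:4]/C(=O)C(F)(F)F`. On the left, C5 carries a dimethylamino group and a double bond to the methylene end C2, and O6 joins C5 to C4. C4 carries a trifluoroacetyl group and the vinyl group C1-C9.

The step drawn here, read from left to right, is a Claisen-type [3,3]-sigmatropic rearrangement of an allyl vinyl or allyl aryl ether, sulfide or amine.

C2-C9 forms and O6-C4 breaks. C5-O6 rises to a double bond, and so does C4-C1. C2-C5 drops to a single bond, and so does C1-C9. At the transition state the reacting atoms C2, C5, O6, C4, C1 and C9 form a ring of six atoms, in a boat.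

The forecaster reasoned that the lone pair on nitrogen should assist the cleavage of O6-C4. That should bring the barrier below that of a plain vinyl ether. It reasoned that the electron-withdrawing trifluoroacetyl group should partly cancel this help. It expected the boat to cost energy against the best chair, which should push the barrier up. The reaction should release a great deal of energy. A carbon-carbon single bond should replace a carbon-oxygen one. A weak ketene aminal double bond should become an amide carbonyl, and the trans alkene should be conjugated to the ketone.

The setting, unless another is named: electronic energy, ωB97M-V/def2-TZVP//B3LYP-D3(BJ)/def2-SVP, the gas phase, with a barrier measured from the reactant at its lowest located minimum.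

The calculation arrives at a barrier of 23.3 kcal/mol at ωB97M-V/def2-TZVP//B3LYP-D3(BJ)/def2-SVP in the gas phase, in electronic energy, above the reactant at its lowest located minimum.

The blind forecast of 27.0 kcal/mol for the barrier in electronic energy above the reactant at its lowest located minimum at ωB97M-V/def2-TZVP//B3LYP-D3(BJ)/def2-SVP in the gas phase was 3.7 kcal/mol too high.

That figure is the bare electronic one, and other kinds of energy stand beside it. Next along the ladder comes a barrier of 21.7 kcal/mol at ωB97M-V/def2-TZVP//B3LYP-D3(BJ)/def2-SVP in the gas phase, in electronic energy with zero-point energy, above the reactant at its lowest located minimum. The enthalpy of activation is the heat content of the saddle point minus that of the reactant, with zero-point and thermal motion counted in. Enthalpy comes next, with a barrier of 21.9 kcal/mol at ωB97M-V/def2-TZVP//B3LYP-D3(BJ)/def2-SVP in the gas phase, in enthalpy, above the reactant at its lowest located minimum. Free energy comes in two treatments of the low modes and two standard states. The harmonic treatment yields a barrier of 21.0 kcal/mol at ωB97M-V/def2-TZVP//B3LYP-D3(BJ)/def2-SVP in the gas phase, in free energy (harmonic, 1 atm), above the reactant at its lowest located minimum. The Grimme treatment yields a barrier of 21.4 kcal/mol at ωB97M-V/def2-TZVP//B3LYP-D3(BJ)/def2-SVP in the gas phase, in free energy (low modes after Grimme, 1 atm), above the reactant at its lowest located minimum. Moving the standard state gives a barrier of 21.0 kcal/mol at ωB97M-V/def2-TZVP//B3LYP-D3(BJ)/def2-SVP in the gas phase, in free energy (harmonic, 1 M), above the reactant at its lowest located minimum and a barrier of 21.4 kcal/mol at ωB97M-V/def2-TZVP//B3LYP-D3(BJ)/def2-SVP in the gas phase, in free energy (low modes after Grimme, 1 M), above the reactant at its lowest located minimum.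

So far the count has run from the zero named above. Back in electronic energy, the other starting point gives a barrier of 18.8 kcal/mol at ωB97M-V/def2-TZVP//B3LYP-D3(BJ)/def2-SVP in the gas phase, in electronic energy, above the minimum at the reactant end of the path.

Now to where the step leads. The path ends with a reaction energy of -43.4 kcal/mol at ωB97M-V/def2-TZVP//B3LYP-D3(BJ)/def2-SVP in the gas phase, in electronic energy, between the minima at the two ends of the path. The step also shows a reaction energy of -44.1 kcal/mol at B3LYP-D3(BJ)/def2-SVP in the gas phase, in electronic energy, between the minima at the two ends of the path. The step carries a reaction energy of -40.3 kcal/mol at ωB97M-V/def2-TZVP//B3LYP-D3(BJ)/def2-SVP in the gas phase, in electronic energy, between the reactant and the product, each at its lowest located minimum.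

The blind forecast of -25.0 kcal/mol for the reaction energy in electronic energy between the reactant and the product, each at its lowest located minimum at ωB97M-V/def2-TZVP//B3LYP-D3(BJ)/def2-SVP in the gas phase was 15.3 kcal/mol too high.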